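What sits at the reacting atoms, straight off the drawing: `CO[C:6]1=[C:1](F)[CH2:5][S:8](=O)(=O)[CH2:9]1>>CO[C:6]([C:1](F)=[CH2:5])=[CH2:9].O=[S:8]=O`. C6 carries a methoxy group, C1 carries a fluorine, and these two carbons share the ring's double bond. The step drawn here, read from left to right, is a cheletropic loss of sulfur dioxide from a 3-sulfolene to a diene.

Now the reactant in detail, `CO[C:6]1=[C:1](F)[CH2:5][S:8](=O)(=O)[CH2:9]1`. Its ring has five members, in the order C6, C1, C5, S8, C9. C5 and C9 are methylene carbons with two hydrogens each. Each of them is bonded to the sulfur S8 and to one carbon of the ring double bond: C5 to C1, C9 to C6. S8 bears two oxygens, each by a double bond, and its other two bonds are the ring bonds to C5 and C9. The fluorine therefore stands on the alkene carbon next to C5, and the methoxy group on the alkene carbon next to C9. Neither C1 nor C6 carries a hydrogen.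

Now the changes, all in the same step. C5-S8 breaks and C9-S8 breaks, which makes two bonds lost at the sulfur, and no bond between separate atoms forms. C5-C1 rises to a double bond, C6-C9 rises to a double bond, and C1-C6 drops to a single bond. The sulfur leaves with its two oxygens as sulfur dioxide, `O=S=O`. What is new in the diene `[CH2:5]=[C:1](F)[C:6](=[CH2:9])OC` is the open chain of four carbons with its two terminal double bonds: C5 and C9 are methylene ends, C1 still bears the fluorine, and C6 still bears the methoxy group.

Both barriers count from the reactant at its lowest located minimum, at B3LYP-D3(BJ)/def2-SVP in the gas phase, with geometries and harmonic frequencies of that level; in this class one molecule passes through the saddle point. Vibrations keep half a quantum each even at absolute zero: the zero-point energy; its change on the way to the saddle point goes into the barrier. The barrier goes from 19.5 kcal/mol in electronic energy to 17.6 kcal/mol with zero-point energy: by -1.9 kcal/mol. In the 488 reactions counted for this class the median correction is -2.0 kcal/mol, four in five from -2.2 kcal/mol to -1.7 kcal/mol. For a further reaction of the class: its electronic barrier less 2.0 kcal/mol, margin 0.3 kcal/mol: enough in at least four of five counted reactions. Here: 19.5 kcal/mol less 2.0 kcal/mol leaves 17.5 kcal/mol, against 17.6 kcal/mol computed: 0.1 kcal/mol apart, inside the margin. With the geometries unchanged, a better level, ωB97M-V/def2-TZVP, gives this step an electronic barrier of 32.4 kcal/mol.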